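The case under discussion is drawn as `N#C[C:8]1=[C:10](C#N)[C@H:5]2[CH2:6][CH2:2][C@@H:3]1[CH:9]=[C:11]2C1CCC1>>N#C[c:8]1[c:10](C#N)[cH:5][c:11](C2CCC2)[cH:9][cH:3]1.[CH2:6]=[CH2:2]`. Two cyano groups sit on the reacting atoms, one on C8 and one on C10, and these two carbons share the double bond C10-C8. A cyclobutyl group sits on C11, which shares the other carbon-carbon double bond of the ring frame, C9-C11, with C9, and C9 carries a hydrogen. The cyclobutyl ring, four carbons as drawn, stands next to the reacting atoms and takes no part in the bond changes. C5 and C3 are the two bridgeheads of the bicyclic frame, each with one hydrogen. C5 is bonded to C10, C11 and C6; C3 is bonded to C8, C9 and C2. Three bridges of two carbons each therefore run between the bridgeheads: C10 and C8 with the cyano groups, C11 and C9 with the cyclobutyl group, and the methylene carbons C6 and C2, which bear hydrogens alone. Any two of these bridges, with the bridgeheads, make a six-membered ring.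

Which bonds must change for the products to appear? The ethene on the right, `[CH2:6]=[CH2:2]`, holds C2 and C6, so the saturated bridge leaves the frame: C5-C6 and C3-C2 break, and C2-C6 rises to a double bond. No new connection arises between atoms that were unbonded in the reactant. The six carbons left behind, C3, C8, C10, C5, C11 and C9, already form a ring in the reactant, and in `N#C[c:8]1[cH:3][cH:9][c:11](C2CCC2)[cH:5][c:10]1C#N` that ring is a benzene ring. Its two cyano groups stand ortho to each other on C8 and C10, and the cyclobutyl group on C11 stands para to C8. As drawn, the step is the reverse of a Diels-Alder addition of ethene to a benzene ring. How high does the calculation place its saddle point?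

Each number in a solvent rests on single points at the gas-phase geometries, in electronic energy at B3LYP-D3(BJ)/def2-SVP, and is set against the gas phase; the barrier is counted from the minimum at the reactant end of the path; up to 0.5 kcal/mol counts as about the same. The calculation gives this loss of ethene a barrier of 31.2 kcal/mol in the gas phase. Acetonitrile lowers the barrier by 1.2 kcal/mol in the conductor-like model and lowers it by 0.6 kcal/mol in SMD. Toluene lowers the barrier by 0.6 kcal/mol in the conductor-like model and raises it by 0.2 kcal/mol in SMD: the second counts as about the same as in the gas phase. Of the two solvents in the conductor-like model, acetonitrile gives the lower barrier, by 0.6 kcal/mol. The charges are IAO charges. The labelled atoms are the six ring carbons C3, C5, C8, C9, C10 and C11 and the two methylene carbons C2 and C6; at them C5-C6 and C3-C2 break, C2-C6 rises to a double bond, C5-C10, C5-C11, C8-C3 and C3-C9 gain double-bond character, and C10-C8 and C9-C11 give up part of theirs. The labelled atoms bear about as much charge, whatever its sign, at the transition state as at the reactant end of the path. Of every 100 steps computed alike whose labelled atoms bear about as much charge, signs aside, at the transition state, acetonitrile in the conductor-like model lowers the barrier in 46, leaves it about the same in 36 and raises it in 18: this step is one of the 46 with the lower barrier; in SMD acetonitrile lowers this step's barrier.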